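`C[C:9](C)=[N+:4](c1cccc(F)c1)[BH3-:8]`

The bond to make is H8-C9 and the bond to break is B8-H8, in this reaction: `C[C:9](C)=[N+:4](c1cccc(F)c1)[BH3-:8]>>C[CH:9](C)[N:4](c1cccc(F)c1)[BH2:8]`. As drawn, from left to right, this step is a hydride shift from boron to carbon in the Lewis adduct of a borane and an imine. The step starts from the Lewis adduct of the borane and the imine, and the B-N bond stays; the saddle point and the path are computed here for that adduct alone, in the gas phase. In the reactant, N4 carries the formal positive charge and B8 the formal negative one. N4 is double-bonded to C9, single-bonded to B8, and carries a phenyl ring with a fluorine in the meta position. C9 bears two methyl groups, so it is the carbon end of the imine and has no hydrogen of its own. B8 bears three hydrogens, and H8 is one of them. B8 and C9 are both attached to N4, so the three atoms form a chain with N4 in the middle. H8 has to leave B8 and arrive at C9, and C9-N4 drops to a single bond. What is new in the product is the H8-C9 bond: C9 now bears the former H8 beside its two methyl groups, an isopropyl group on N4. N4 has three single bonds and no formal charge, and B8, also without formal charge, bears two hydrogens. Geometries from B3LYP-D3(BJ)/def2-SVP; on them electronic energies in the gas phase, barriers from the reactant at its lowest located minimum. At B3LYP-D3(BJ)/def2-SVP this step's barrier is 25.3 kcal/mol, at B3LYP-D3(BJ)/def2-TZVP 25.5 kcal/mol: a move by +0.2 kcal/mol. The moves of 108 steps computed alike in its class have the median +0.3 kcal/mol; between -0.4 kcal/mol and +0.7 kcal/mol fall eight of ten moves: this step lies inside that span. The class's median move is small, +0.3 kcal/mol, so it is the allowance that counts; the B3LYP-D3(BJ)/def2-TZVP barrier of a next step computed alike is estimated from its B3LYP-D3(BJ)/def2-SVP barrier by adding the class's median, and 0.7 kcal/mol is the allowance: of the steps counted, eight of ten or more bear that out. This step's own barriers, 25.3 kcal/mol at B3LYP-D3(BJ)/def2-SVP and 25.5 kcal/mol at B3LYP-D3(BJ)/def2-TZVP, differ by 0.2 kcal/mol; the sum comes to 25.6 kcal/mol with the median, 0.1 kcal/mol away: within the allowance. The 108 steps counted include this step.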